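Before any energy is quoted, what do the drawn structures say? The reactant `C[C:9]([O:2][C@H:5](C1CCC1)[CH:3]=[CH2:4])=[CH2:7]` has an oxygen, O2, joined on one side to C9 and on the other to C5. C9 carries a methyl group and a double bond to the methylene end C7. C5 carries a cyclobutyl ring and the vinyl group made of C3 and C4. In the product `C[C:9](=[O:2])[CH2:7][CH2:4]/[CH:3]=[CH:5]/C1CCC1` the chain is connected differently. C7-C4 forms, and O2-C5 breaks. C9-O2 rises to a double bond, which turns the oxygen into that of a ketone, and C5-C3 rises to a double bond next to the cyclobutyl ring. C7-C9 drops to a single bond, and C3-C4 drops to a single bond. The whole change reads `C[C:9]([O:2][C@H:5](C1CCC1)[CH:3]=[CH2:4])=[CH2:7]>>C[C:9](=[O:2])[CH2:7][CH2:4]/[CH:3]=[CH:5]/C1CCC1`. At the saddle point the reacting atoms form a ring of six atoms, in the boat shape. The geometries of the saddle point and of the minima on both sides were optimised at B3LYP-D3(BJ)/def2-SVP; each other level is a single point on those structures.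

What has to be fixed before a barrier means anything? The convention: barriers are counted from the reactant at its lowest located minimum; unless something else is named they are given in electronic energy, in the gas phase, at B3LYP-D3(BJ)/def2-SVP.

How high is the barrier at the geometry's own level, and what does each of the other levels give for the same structures? In answer, keeping the structures of the saddle point and of the minima on both sides as B3LYP-D3(BJ)/def2-SVP gave them, the barrier in electronic energy above the reactant at its lowest located minimum in the gas phase is 27.5 kcal/mol at B3LYP-D3(BJ)/def2-SVP, 29.5 kcal/mol at B3LYP/def2-SVP and 29.7 kcal/mol at PBE0-D3(BJ)/def2-TZVP.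

How does the energy of the ketone compare with that of the reactant? For the step as a whole the calculation gives a -19.0 kcal/mol reaction energy in electronic energy between the separate, relaxed molecules of the two sides at B3LYP-D3(BJ)/def2-SVP in the gas phase. Next comes a -21.3 kcal/mol reaction energy in electronic energy between the separate, relaxed molecules of the two sides at B3LYP/def2-SVP//B3LYP-D3(BJ)/def2-SVP in the gas phase. The remaining value is a -20.7 kcal/mol reaction energy in electronic energy between the separate, relaxed molecules of the two sides at PBE0-D3(BJ)/def2-TZVP//B3LYP-D3(BJ)/def2-SVP in the gas phase.

What is the share of the dispersion term in the barrier? Here, at B3LYP-D3(BJ)/def2-SVP, in electronic energy, the D3(BJ) dispersion term lowers the barrier, counted from the reactant at its lowest located minimum, by 2.0 kcal/mol. And what does the step to the third level do to the barrier? As for that shift, in electronic energy in the gas phase, the change from B3LYP-D3(BJ)/def2-SVP to PBE0-D3(BJ)/def2-TZVP//B3LYP-D3(BJ)/def2-SVP raises the barrier, counted from the reactant at its lowest located minimum, by 2.2 kcal/mol.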